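`Cl[c:8]1o[cH:3][cH:7][cH:9]1.NC(=O)[CH:2]=[CH2:5]`

The one position that varies is the group on C8, and five groups are tried there: chloro, methylthio, ethyl, methoxy and acetamido. C8 belongs to the five-membered ring of `Clc1ccco1`, where it is bonded directly to the ring oxygen, and the partner in every member is `C=CC(N)=O`. For the chloro member the whole reaction reads `Cl[c:8]1o[cH:3][cH:7][cH:9]1.NC(=O)[CH:2]=[CH2:5]>>NC(=O)[C@@H:2]1[C@H:3]2O[C@:8](Cl)([CH:9]=[CH:7]2)[CH2:5]1`. All members share one set of bond changes. C8 bonds to C5, the methylene end of the alkene, and C3, the other ring carbon next to the oxygen, bonds to C2, the alkene carbon that carries the amide group. Thus C8-C5 forms, C3-C2 forms, and no bond breaks. C5-C2 drops to a single bond, C8-C9 and C7-C3 drop to single bonds, and C9-C7 rises to a double bond. The reacting atoms C8, C9, C7, C3, C2 and C5 form a ring of six atoms at the transition state. In the product, `NC(=O)[C@H:2]1[CH2:5][C@@:8]2(Cl)[CH:9]=[CH:7][C@@H:3]1O2` for the chloro member, the ring oxygen stands as a bridge between C8 and C3. What differs sits directly on a reacting atom: C8 takes up one of the two new bonds and carries the varied group on both sides of the reaction. As drawn, the members sort by the atom that joins the group to C8. That atom is carbon in the ethyl member, nitrogen in the acetamido member, oxygen in the methoxy member and sulfur in the methylthio member, while the chloro member has a single chlorine atom there. The methoxy and methylthio groups share one form, a joining atom that carries a methyl group. C3, C7 and C9 bear hydrogen in all five members. How high is the barrier, and how much does it differ among the five groups? Which other quantity changes from member to member along with it? Energies are given in electronic energy at ωB97M-V/def2-TZVP//B3LYP-D3(BJ)/def2-SVP in the gas phase, unless something else is named, and a barrier is counted from the separated molecules. The chloro and methylthio members come first: the barrier in electronic energy above the separated molecules at ωB97M-V/def2-TZVP//B3LYP-D3(BJ)/def2-SVP in the gas phase for the chloro member, 17.2 kcal/mol, is lower than that for the methylthio member, 18.7 kcal/mol. Next, with carbon and oxygen as the joining atoms, the barrier in electronic energy above the separated molecules at ωB97M-V/def2-TZVP//B3LYP-D3(BJ)/def2-SVP in the gas phase for the ethyl member, 17.5 kcal/mol, and that for the methoxy member, 18.0 kcal/mol, are about the same. The group joined through nitrogen comes with a barrier of 18.4 kcal/mol in electronic energy above the separated molecules at ωB97M-V/def2-TZVP//B3LYP-D3(BJ)/def2-SVP in the gas phase for the acetamido member. All five barriers span a range of 1.5 kcal/mol between the lowest and the highest value of the barrier in electronic energy above the separated molecules at ωB97M-V/def2-TZVP//B3LYP-D3(BJ)/def2-SVP in the gas phase in the series. Does the reaction energy change along with the barrier? For the step from the two molecules to the bridged product, the members stand, in rising order of the reaction energy in electronic energy between the separate, relaxed molecules of the two sides at ωB97M-V/def2-TZVP//B3LYP-D3(BJ)/def2-SVP in the gas phase: the methoxy member, -18.3 kcal/mol, and the chloro member, -17.9 kcal/mol, about the same; the acetamido member, -16.6 kcal/mol; the methylthio member, -15.5 kcal/mol, and the ethyl member, -14.7 kcal/mol, about the same. How far have the new bonds come at the saddle point? By bond order is meant the Wiberg bond order in the IAO basis, at B3LYP-D3(BJ)/def2-SVP. Along the path, the transition state is central in all five members. The bond between C3 and C2 offers one length to compare, and the members stand, in rising order of the length of C3-C2 at the transition state: the methoxy member, 2.20 Å, and the methylthio member, 2.21 Å, about the same; the acetamido member, 2.25 Å, and the chloro member, 2.28 Å, and the ethyl member, 2.28 Å, about the same. Bond order gives a second measure of the two new bonds. C8-C5 has covered 54% of the way to its product bond order at the transition state of the ethyl member, and C3-C2 has covered 37% of the way to its product bond order. In the methoxy member, C8-C5 has covered 48% of the way to its product bond order at the transition state of the methoxy member, and C3-C2 has covered 40% of the way to its product bond order.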